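`CC(=O)[N-:4]/[N+:7](C)=[N:5]/C.C[CH:2]=[CH2:6]>>CC(=O)[N:4]1[N:7](C)[N:5](C)[CH2:6][C@H:2]1C`

`CC(=O)[N-:4]/[N+:7](C)=[N:5]/C.COC(=O)[CH:2]=[CH2:6]>>COC(=O)[C@H:2]1[N:4](C(C)=O)[N:7](C)[N:5](C)[CH2:6]1`

The two reactions drawn here belong to one class: read from left to right, each is a 1,3-dipolar cycloaddition of an azimine to an alkene.

In the methyl member and the methoxycarbonyl member alike, the dipole is the same azimine, a chain of three nitrogen atoms. N4 carries an acetyl group and the formal negative charge. The middle atom N7 carries a methyl group and the formal positive charge, and N5, joined to N7 by the double bond, carries a methyl group as well. The alkene partner is propene in the methyl member and methyl acrylate in the methoxycarbonyl member. Each alkene has a methylene end, C6, and a substituted end, C2, which holds one hydrogen. In both reactions N5-C6 forms and N4-C2 forms. In the same step N5-N7 drops to a single bond and C6-C2 drops to a single bond, and no bond breaks outright. The one group that is changed sits on C2, an atom that gains a bond: a methyl group in the methyl member, a methoxycarbonyl group in the methoxycarbonyl member. Each product is a saturated ring of five atoms, N4, N7, N5, C6 and C2, with no formal charges. N4 keeps its acetyl group, N7 and N5 keep their methyl groups, and C2 keeps the group that varies.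

Both kinds of energy rest on the geometries computed at B3LYP-D3(BJ)/def2-SVP, and the harmonic frequencies are computed there too; gaps of 1.0 kcal/mol or less are left uncalled; either member's barrier starts from the separated molecules; every barrier below is computed at B3LYP-D3(BJ)/def2-SVP in the gas phase; the free energies are for 298.15 K, each molecule taken as an ideal gas at 1 atm; from two separated molecules a barrier in free energy also counts the free motion that is lost when the two move as one at the saddle point, which the electronic energy leaves out. The members are compared by their exo transition states, and the endo ones are left out.

In electronic energy one finds a barrier of 6.5 kcal/mol for the methyl member and of 3.4 kcal/mol for the methoxycarbonyl member; the methoxycarbonyl member's is the lower by 3.1 kcal/mol.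

In free energy the barrier is 21.9 kcal/mol for the methyl member and 18.5 kcal/mol for the methoxycarbonyl member; between the two lies a gap of 3.4 kcal/mol, the methoxycarbonyl member being the lower.

The methyl member's barrier moves by +15.4 kcal/mol from electronic energy to free energy, the methoxycarbonyl member's by +15.1 kcal/mol; the methoxycarbonyl member's barrier less the methyl member's makes a gap of -3.1 kcal/mol before the change and of -3.4 kcal/mol after, a move of 0.3 kcal/mol.

Over 192 counted pairs, made of 165 reactions of this class, a gap moves by 0.5 kcal/mol in the median where a barrier moves by 15.6 kcal/mol (sizes alone), and by 0.9 kcal/mol or less in eight pairs of ten; of the 120 pairs whose gap is called in electronic energy, the order in free energy is the same in 101, the reverse in none and too close to call in 19; this pair is among those counted.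

For a further pair of this class, the estimate of the gap in free energy is the gap in electronic energy, to within 0.9 kcal/mol in eight cases of ten; against a gap's 0.5 kcal/mol, a barrier's own median move is 15.6 kcal/mol: twice as much or more; the 0.9 kcal/mol comes from the spread of the gaps' moves and says nothing of the error of the harmonic treatment.

The gap of this pair moves by 0.3 kcal/mol, which lies within the 0.9 kcal/mol that covers eight cases of ten; the pair's order holds: the methoxycarbonyl member has the lower barrier in electronic energy and in free energy.

How often such an estimate holds was counted on some computed cases of the class; for further cases it may hold less often.

Outside that comparison, on the same geometries, the more reliable ωB97M-V/def2-TZVP gives electronic barriers of 13.2 kcal/mol for the methyl member and 11.3 kcal/mol for the methoxycarbonyl member.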